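`C/[C:6](=[CH:4]/[C:3](C(F)(F)F)=[O:7])[O:8][C:1](=O)c1ccc(C#N)cc1`

A: Start with the drawing. C1 is the ester carbonyl carbon, bonded to O8 and to an aryl ring. O8 sits on C6, which carries a methyl group, and C6 is double-bonded to C4. C4 is joined to C3, the ketone carbon, which bears O7 and a trifluoromethyl group.

B: And what changes in the step?

A: O7-C1 forms and O8-C1 breaks. C3-O7 drops to a single bond, C3-C4 rises to a double bond, C4-C6 drops to a single bond, and C6-O8 gains double-bond character.

B: Where do the two reactions differ?

A: In the aryl ring, which stands directly on C1, the atom that gains one bond and loses another. One member is the 4-cyanophenyl ester, `C/[C:6](=[CH:4]/[C:3](=[O:7])C(F)(F)F)[O:8][C:1](=O)c1ccc(C#N)cc1`; the other is the 2-fluorophenyl ester, `C/C(=C/C(=O)C(F)(F)F)OC(=O)c1ccccc1F`. The backbone is identical in both.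

B: What would one expect from the structures alone?

A: The forecaster reasoned that a para cyano group would pull density out of the carbonyl and make C1 a better electrophile. It thought this group should also stabilize the negative charge building at the transition state. The forecaster judged that an ortho fluorine would give only a modest net activation. It expected the 4-cyanophenyl member to have the lower barrier, and it guessed a size for the gap.

B: The energies, then: the level is ωB97M-V/def2-TZVP//B3LYP-D3(BJ)/def2-SVP in the gas phase and the energies are given in electronic energy, unless something else is named; a barrier is counted from the reactant at its lowest located minimum.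

A: The blind forecast that the 4-cyanophenyl member would have the lower barrier does not hold: the barrier in electronic energy above the reactant at its lowest located minimum at ωB97M-V/def2-TZVP//B3LYP-D3(BJ)/def2-SVP in the gas phase for the 4-cyanophenyl member, 17.6 kcal/mol, is higher than that for the 2-fluorophenyl member, 16.2 kcal/mol.

B: And the size of the gap?

A: The blind forecast of 1.5 kcal/mol for the gap by which the 4-cyanophenyl member would lie below the other, both barriers taken in electronic energy above the reactant at its lowest located minimum at ωB97M-V/def2-TZVP//B3LYP-D3(BJ)/def2-SVP in the gas phase, came out 2.9 kcal/mol too large.

B: Set the two members side by side.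

A: In the calculation, the barrier in electronic energy above the reactant at its lowest located minimum at ωB97M-V/def2-TZVP//B3LYP-D3(BJ)/def2-SVP in the gas phase of the 4-cyanophenyl member lies 1.4 kcal/mol above that of the 2-fluorophenyl member.

B: Now the transition states. C1 carries the aryl ring, so take the two bonds at C1. What are their lengths with the cyano group in place?

A: O7-C1 at the transition state of the 4-cyanophenyl member, 1.77 Å, and O8-C1, 1.77 Å, are about the same.

B: And with the fluorine?

A: O7-C1 at the transition state of the 2-fluorophenyl member, 1.76 Å, and O8-C1, 1.77 Å, are about the same. Bond orders come next, and bond orders are Wiberg bond orders in the IAO basis, at B3LYP-D3(BJ)/def2-SVP.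

B: How far has each of those bonds come in the two members?

A: The two members are about the same in the O7-C1 distance, the O8-C1 distance, the share of its change in bond order that O7-C1 has made and the share of its change in bond order that O8-C1 has made, all at the transition state. Along the path, the transition state is central in both members.

B: Where does the step end?

A: The reaction energy in electronic energy between the separate, relaxed molecules of the two sides at ωB97M-V/def2-TZVP//B3LYP-D3(BJ)/def2-SVP in the gas phase for the 2-fluorophenyl member, 0.3 kcal/mol, and that for the 4-cyanophenyl member, 0.0 kcal/mol, are about the same.

B: And the barriers at the level of the optimisation?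

A: The barrier in electronic energy above the reactant at its lowest located minimum at B3LYP-D3(BJ)/def2-SVP in the gas phase for the 2-fluorophenyl member, 13.8 kcal/mol, is lower than that for the 4-cyanophenyl member, 15.7 kcal/mol.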